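Begin with what the forecaster could see, and what it could not. It saw the structures, the bonds that change, the level and the medium. It saw no number from the calculation. You now stand where it stood, so look at the same drawing: `CC(C)[C:7]1=[CH:5][C@H:1](C)[C:9](=[O:2])[CH2:4]1>>CC(C)[C:7](/[CH:5]=[CH:1]/C)=[CH2:4].[C-:9]#[O+:2]`.

As drawn, from left to right, this step is a cheletropic loss of carbon monoxide from a cyclic ketone to a diene.

What can you read off the drawing? The reactant is a five-membered ring ketone. C9 is the carbonyl carbon, with O2 on it, and its two ring neighbours are C1 and C4. C1 carries a methyl group, C4 is a methylene, and C7 carries an isopropyl group. C5 and C7 share the ring double bond. Now compare the two sides. C1-C9 and C4-C9 break, C1-C5 rises to a double bond, C7-C4 rises to a double bond, and C5-C7 drops to a single bond. C9 and O2 leave as carbon monoxide, and the other product is the open diene.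

What would you reason from here? The forecaster reasoned that the carbonyl carbon would have to give up two strong single bonds. It expected the reward to be a conjugated diene and a very stable small molecule. The forecaster thought the enthalpic cost would dominate the barrier. The forecaster judged that the methyl on C1 and the isopropyl on C7 would stabilise the developing diene and trim the barrier slightly.

And the two bonds to C9? The forecaster thought they would stretch unequally. The forecaster reasoned that developing allylic character would be better stabilised at C1, with its methyl, than at the unsubstituted C4. C1-C9 was therefore expected to be the longer of the two at the transition state.

One more question remained: what should the transition state look like? The forecaster argued that both bonds would have to be largely broken before the products could gain their stability. The carbon-oxygen bond was expected to be well on its way to a triple bond by then. The forecaster concluded that the transition state would be late and would resemble the products more than the reactant.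

Now turn to the calculation, and take the two bonds to C9 first. The optimised ring has C1-C9 measuring 1.54 Å at the reactant end of the path and C4-C9 measuring 1.53 Å.

How long is C1-C9 at the saddle point? The calculation has C1-C9 measuring 2.13 Å at the transition state. The forecast of 2.35 Å for C1-C9 is 0.22 Å longer than the calculated value.

Now its partner. Computed, the saddle point carries C4-C9 measuring 2.08 Å. The forecast of 2.10 Å for C4-C9 is 0.02 Å longer than the calculated value and counts as a hit. C4-C9 at the transition state, 2.08 Å, is shorter than C1-C9, 2.13 Å.

How high is the climb? Energies are given in free energy (harmonic, 1 M) at ωB97M-V/def2-TZVP//B3LYP-D3(BJ)/def2-SVP in the gas phase, unless something else is named, and a barrier is counted from the minimum at the reactant end of the path. Take the two ends of the path before the pass between them: here you meet a reaction energy in free energy (harmonic, 1 M) between the minima at the two ends of the path at ωB97M-V/def2-TZVP//B3LYP-D3(BJ)/def2-SVP in the gas phase that comes to 16.7 kcal/mol.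

Now the barrier. With the saddle point and the minima on both sides kept as optimised at B3LYP-D3(BJ)/def2-SVP, the barrier in free energy (harmonic, 1 M) above the minimum at the reactant end of the path in the gas phase comes to 49.3 kcal/mol at B3LYP-D3(BJ)/def2-SVP, 51.1 kcal/mol at M06-2X/6-31G(d), 54.5 kcal/mol at ωB97X-D/6-311+G(d,p), 54.1 kcal/mol at ωB97X-D/def2-TZVP and 52.2 kcal/mol at ωB97M-V/def2-TZVP. The blind forecast of 47.0 kcal/mol for the barrier in free energy (harmonic, 1 M) above the minimum at the reactant end of the path at ωB97M-V/def2-TZVP//B3LYP-D3(BJ)/def2-SVP in the gas phase lies 5.2 kcal/mol under the calculated value.

What does the transition state look like? The charges are IAO charges and the bond orders are of Wiberg's kind, in the IAO basis, at B3LYP-D3(BJ)/def2-SVP. For the two bonds that break, you read a C1-C9 bond order of 0.40 at the transition state and a C4-C9 bond order of 0.43. Around the carbon chain of the coming diene stand a C1-C5 bond order of 1.39, a C7-C4 bond order of 1.38 and a C5-C7 bond order of 1.40. The departing carbonyl group shows a C9-O2 bond order of 2.22.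

Follow the carbonyl carbon as well: C9 goes from a charge of 0.39 e on C9 at the reactant end of the path to a charge of 0.20 e on C9 at the transition state.

How far have the two breaking bonds come? C1-C9 has made 58% of its change in bond order, and C4-C9 has made 56% of its change in bond order. On average the two breaking bonds stand at 57% of their change in bond order. The calculation also assigns a synchronicity of 0.98 at the transition state. At the transition state, C1-C9 and C4-C9 are about equally far along. As for the shape of the profile, the path runs in one stage. The blind forecast that the transition state would be late does not hold: the transition state is central.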